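`[NH:8]=[CH2:2].N#C[C:3](=O)[OH:4]`

Student: When methanimine meets the cyano-substituted carboxylic acid, which bonds change, and how high is the hill between the two sides?

Tutor: Name the bonds from the drawings. N8-C3 forms and C2-O4 forms, while C3-O4 breaks. The reactants are `[NH:8]=[CH2:2]` and `N#C[C:3](=O)[OH:4]`, and the product is `N#C[C:3](=O)[NH:8][CH2:2][OH:4]`. In the imine, N8 and C2 share a double bond; in the product C2-N8 drops to a single bond. C3 is the acid carbon: it carries a cyano group, a doubly bonded oxygen and the hydroxyl oxygen O4. In the product the hydroxyl group sits on C2, and N8 is bonded to C3 as an amide nitrogen. The four reacting atoms, N8, C3, O4 and C2, form a ring of four atoms at the transition state. What do the distances in that ring look like, and how far has each bond come?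

The RGD1 data set gives the saddle point and the energies: electronic energies at B3LYP-D3/TZVP in the gas phase, each side as the set optimised it, each molecule on its own. Ours, on the set's geometries, are the bond orders (Wiberg, IAO basis) and the IAO charges, at B3LYP-D3(BJ)/def2-SVP. The set assigned the saddle point to this reaction with a trained classifier, and it reports no path followed from it at a DFT level.

The optimised saddle point has 1.56 Å for N8-C3 and 2.11 Å for C2-O4 and 1.86 Å for C3-O4 at the transition state. Lengths of different kinds of bond are awkward to set side by side, so turn to the bond orders. For the two new bonds, the bond order of C2-O4 at the transition state, 0.34, is smaller than that of N8-C3, 0.77. Measured as shares of each bond's own change, N8-C3 has made 64% of its change in bond order at the transition state, and C2-O4 has made 34% of its change in bond order. For the breaking bond, C3-O4 has made 61% of its change in bond order. On the two bonds to the hydroxyl oxygen: C3-O4 is further along than C2-O4 at the transition state. What of the imine double bond? The calculation finds a bond order of 1.56 for C2-N8 at the transition state. Where does this place the saddle point between the two sides? Here on average the three forming and breaking bonds stand at 53% of their change in bond order, and the saddle point is central.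

Now your second question, the height. The computed climb is a barrier above the separate reactants that comes to 41.7 kcal/mol. Comparing the two sides gives a -24.0 kcal/mol reaction energy. For the way back, the product faces a reverse barrier above the product that comes to 65.7 kcal/mol.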